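The opening thought on seeing `C[CH:8]=[N+:1]=[N-:9].CCC[C:5]1=[CH:7]CCC1>>CCC[C@@:5]12CCC[C@@H:7]1[C@H:8](C)[N:1]=[N:9]2` concerned the pairing of the two molecules. As drawn, from left to right, this step is a 1,3-dipolar cycloaddition of a diazo compound to an alkene. Partner A is `C[CH:8]=[N+:1]=[N-:9]`, which bears N1, C8 and N9, and partner B is `CCC[C:5]1=[CH:7]CCC1`, which bears C5 and C7.

The drawing can be read atom by atom. C8 carries a methyl group and a hydrogen and is joined to N1, and N1 is joined to the terminal N9. In partner B the double bond C7-C5 lies in a ring of five carbon atoms. C5 bears the propyl group and a ring methylene, whereas C7 bears a hydrogen and a ring methylene. Two bonds form, C8-C7 and N9-C5, and a new ring of five atoms closes onto the old one, so the two rings of the product share C7-C5. That bond drops to a single bond, and C8-N1 drops to a single bond as well.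

The forecaster reasoned that the frontier orbitals would pair poorly. It judged partner B a plain alkyl-substituted alkene with no electron-withdrawing group. It thought that both partners were electron-rich. It argued that attack at C5 would meet resistance from the propyl group and the two ring carbons. The forecaster concluded that these points would push the barrier up.

The forecaster reasoned that C8-C7 should be the more advanced of the two new bonds since it would form at the less substituted ring carbon and would draw on the more nucleophilic end of the dipole. The forecaster expected N9-C5 to trail because C5 would be the more substituted carbon and N9 would be the weaker partner. The forecaster judged that neither bond would be close to its final length. It concluded that the transition state should stand midway along the path.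

For the energies, here the level is ωB97M-V/def2-TZVP//B3LYP-D3(BJ)/def2-SVP in the gas phase, energies are told in electronic energy and a barrier is measured from the separated molecules, save where something else is named. Level after level on the same structures (the saddle point and the minima on both sides, from B3LYP-D3(BJ)/def2-SVP), the barrier in electronic energy above the separated molecules in the gas phase reads 11.7 kcal/mol at B3LYP-D3(BJ)/def2-SVP, 14.4 kcal/mol at B3LYP-D3(BJ)/def2-TZVP, 17.2 kcal/mol at M06-2X/def2-TZVP, 15.1 kcal/mol at ωB97X-D/6-311+G(d,p) and 15.4 kcal/mol at ωB97M-V/def2-TZVP. The blind forecast of 23.0 kcal/mol for the barrier in electronic energy above the separated molecules at ωB97M-V/def2-TZVP//B3LYP-D3(BJ)/def2-SVP in the gas phase turned out 7.6 kcal/mol too high.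

The climb can be split into what each partner pays and what the two regain from one another. The 18.6 kcal/mol of electronic energy to distort partner A, the 8.0 kcal/mol of electronic energy to distort partner B and the electronic interaction energy of -14.9 kcal/mol between them add up to the barrier of 11.7 kcal/mol in electronic energy above the separated molecules at B3LYP-D3(BJ)/def2-SVP in the gas phase. The electronic distortion energy of partner B at B3LYP-D3(BJ)/def2-SVP in the gas phase, 8.0 kcal/mol, is smaller than that of partner A, 18.6 kcal/mol. The frontier orbitals of the pair offer two further numbers. The gap from the HOMO of partner B to the LUMO of partner A at B3LYP-D3(BJ)/def2-SVP, 5.0 eV, is smaller than the gap from the HOMO of partner A to the LUMO of partner B at B3LYP-D3(BJ)/def2-SVP, 6.4 eV. Over the whole step the calculation reaches a -43.6 kcal/mol reaction energy at ωB97M-V/def2-TZVP//B3LYP-D3(BJ)/def2-SVP in the gas phase, in electronic energy, between the separate, relaxed molecules of the two sides.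

Turning to the geometry, along the path the bonds change in one stage. The optimised structure places C8-C7 at 2.30 Å at the transition state. The forecast of 2.20 Å for C8-C7 turned out 0.10 Å too short, which counts as a hit. At the nitrogen end of the new ring the same structure has N9-C5 at 2.29 Å. The forecast of 2.55 Å for N9-C5 turned out 0.26 Å too long. The finished ring has C8-C7 at 1.55 Å at the product end of the path and N9-C5 at 1.50 Å.

How far the electrons have moved is a separate question, and its terms need fixing: charges are IAO charges and bond orders are Wiberg bond orders in the IAO basis, at B3LYP-D3(BJ)/def2-SVP. Partner A has given up 0.05 e of charge at the transition state, and partner B has taken up 0.05 e of charge at the transition state. The two new bonds stand with a C8-C7 bond order of 0.32 at the transition state and an N9-C5 bond order of 0.27. The bonds already drawn carry a C8-N1 bond order of 1.28, a C7-C5 bond order of 1.54 and an N1-N9 bond order of 2.25. C8-C7 has covered 33% of the way to its product bond order, and N9-C5 has covered 28% of the way to its product bond order. On average the two forming bonds stand at 31% of their change in bond order. The blind forecast that the transition state would be central does not hold: the saddle point is early.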